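A sceptic starts from the drawing and takes the rest on trust from nobody. The step as drawn: `C/[N+:1]([O-:6])=[CH:9]/c1ccc(Cl)cc1.[CH:2]#[CH:4]>>C[N:1]1[O:6][CH:4]=[CH:2][C@@H:9]1c1ccc(Cl)cc1`. On the left, C9 carries one hydrogen and a chlorophenyl ring, with the chlorine para to C9, and C9 is double-bonded to N1. N1 carries a methyl group and O6. N1 bears a formal plus charge and O6 a formal minus charge. C2 and C4 are joined by a triple bond and carry one hydrogen each, with no other group on either atom. As drawn, from left to right, this step is a 1,3-dipolar cycloaddition of a nitrone to an alkyne. Two bonds form: C9-C2 and O6-C4. C9-N1 drops to a single bond. C2-C4, triple on the left, stands as a double bond on the right. The right-hand side is a ring of five atoms, N1, O6, C4, C2 and C9, with no formal charges. In that ring O6 sits between N1 and C4, and C2 sits between C4 and C9. The methyl group stays on N1, and the hydrogen and the chlorophenyl ring stay on C9. The ring carbons of the chlorophenyl group carry no labels, and no bond to them changes as drawn.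

A number means little until its terms are stated. Here the level is B3LYP-D3(BJ)/def2-SVP in the gas phase, energies are told in electronic energy and a barrier is measured from the complex of the two partners, save where something else is named. Bond orders are Wiberg bond orders in the IAO basis and charges are IAO charges.

With those terms in place, the path can be questioned. Where does the transition state lie? The transition state lies at 40% of the stretch of the path in which the bonds change. And how high does it stand? The calculation arrives at a barrier of 18.8 kcal/mol above the complex of the two partners, in electronic energy at B3LYP-D3(BJ)/def2-SVP in the gas phase. Beside it stands a barrier of 20.8 kcal/mol above the complex of the two partners, in electronic energy at ωB97M-V/def2-TZVP//B3LYP-D3(BJ)/def2-SVP in the gas phase. How much of their change in bond order have C9-C2 and O6-C4 made at that saddle point? The two forming bonds have made 33% of their change in bond order at the transition state, on average: by that measure (under 40% early, over 60% late) it is early; where it lies on the way, in per cent of the stretch, is another measure. How far apart do C9 and C2 stand, and O6 and C4? 40% into the stretch of the path in which the bonds change, the electronic energy at B3LYP-D3(BJ)/def2-SVP in the gas phase stands at 18.8 kcal/mol above the complex of the two partners; C9-C2 is 2.20 Å long (bond order 0.34), O6-C4 is 2.06 Å long (0.35).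

Are C9-C2 and O6-C4 bonds yet at the far side of the stretch, and what are their lengths and bond orders there? 98% into that stretch the energy stands at -30.1 kcal/mol; C9-C2 is 1.59 Å long (bond order 0.94), O6-C4 is 1.43 Å long (1.00). Take care: the path goes on beyond the point at 98% of that stretch: the energy there is still 7.1 kcal/mol above the minimum at the product end of the path. The calculation gives a reaction energy of -37.2 kcal/mol between the minima at the two ends of the path, in electronic energy at B3LYP-D3(BJ)/def2-SVP in the gas phase.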